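Question: what bonds does this step make and lose, between which atoms, and what energy goes with it?

The step as drawn: `COC(=O)[N-:5]/[N+:9](C)=[N:4]/C.C[C:6]#[C:8]C>>COC(=O)[N:5]1[N:9](C)[N:4](C)[C:6](C)=[C:8]1C`.

As drawn, from left to right, this step is a 1,3-dipolar cycloaddition of an azimine to an alkyne.

The azimine is an open chain of three nitrogen atoms, N5, N9 and N4, and its two ends differ: N5 bears a methoxycarbonyl group and a formal negative charge, while N4 bears a methyl group. The central atom N9 bears a methyl group of its own and a formal positive charge, and it is drawn with a double bond to N4. The alkyne is a neutral hydrocarbon with a triple bond between C6 and C8, and each of these two carbons bears one methyl group. Its two ends are alike as drawn, and only the labels tell them apart.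

The product side holds one neutral molecule, a ring of five atoms that runs N5, N9, N4, C6, C8, and none of its atoms carries a formal charge. Two bonds are new there: N4-C6 forms at the end of the chain with the methyl group, and N5-C8 forms at the end with the methoxycarbonyl group. No bond breaks outright as drawn. N4-N9 drops to a single bond. C6-C8 is a triple bond on the reactant side and a double bond in the ring.

Throughout this class two molecules become one; a reaction energy here is the product side's energy less the reactant side's, taken between the separate, relaxed molecules of the two sides; the geometries, the harmonic frequencies and the energies all come from one level, B3LYP-D3(BJ)/def2-SVP in the gas phase. This step has an electronic reaction energy of -63.9 kcal/mol; with zero-point energy it stands at -59.9 kcal/mol: a correction of +4.0 kcal/mol. The correction is a change in zero-point energy, the energy that every vibration keeps even at absolute zero: where two molecules join, part of their translation and rotation turns into new vibrations, which add to the product side's zero-point energy. Leaving the class aside and counting all 22,029 computed steps in which two molecules become one, none larger than 28 non-hydrogen atoms, the corrections centre on a median of +4.5 kcal/mol, with four in five between +3.4 kcal/mol and +5.6 kcal/mol; where no class is known, add 4.5 kcal/mol to the electronic reaction energy and keep a margin of 1.1 kcal/mol. That margin comes from the classes counted, most of them cycloadditions, and holds less often outside them. Within the class, over 413 counted steps, the correction has its median at +4.1 kcal/mol; +3.6 kcal/mol to +4.5 kcal/mol holds four of five; the step told here stands inside that range. The reaction energy with zero-point energy of a further step of this class is estimated by its electronic reaction energy plus 4.1 kcal/mol, the margin being 0.5 kcal/mol, that range's farthest reach from its median; it is the correction's spread that the margin measures: how accurate the reaction energy is at this level is another matter. On this step, by the count of molecules alone, -63.9 kcal/mol plus 4.5 kcal/mol gives -59.4 kcal/mol, 0.5 kcal/mol from the computed -59.9 kcal/mol: inside the count's margin of 1.1 kcal/mol. The class's rule on this step: -63.9 kcal/mol plus 4.1 kcal/mol gives -59.8 kcal/mol, 0.1 kcal/mol from the computed -59.9 kcal/mol, inside the class's margin of 0.5 kcal/mol; here the class's rule comes nearer.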